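How high is the barrier for the step `C/[N:7]=[CH:9]\C.C[N:8](C)[C:2]#N>>C[N:7]([C:2]#N)[C@H:9](C)[N:8](C)C`, and how far does that number differ from one level of theory to another?

Let us begin with the bonds. N8-C9 forms and C2-N7 forms, N8-C2 breaks, and C9-N7 drops to a single bond. Now read that against the structures. In the first molecule, N7 carries a methyl group and is double-bonded to C9, and C9 carries a methyl group and a hydrogen. In the second molecule, N8 carries two methyl groups and the cyano group, whose carbon is C2. In the product, the cyano group stands on N7, and N8 with both its methyl groups stands on C9. So the cyano group has changed nitrogen, and N8 has moved onto the carbon of the former double bond.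

All of this happens in the same step, and at the saddle point the reacting atoms N7, C2, N8 and C9 form a ring of four atoms. That saddle point and the minima on both sides were optimised at B3LYP-D3(BJ)/def2-SVP in gas phase. Each of the other levels, B3LYP/def2-SVP, M06-2X/def2-TZVP and ωB97M-V/def2-TZVP, is a single point on those geometries.

Two questions are open, and we will take them in turn. What does each change of level do to the barrier? And how high is the barrier at each level? For the energies that come now, unless something else is named, an energy here is an electronic energy at B3LYP-D3(BJ)/def2-SVP in the gas phase, and a barrier is counted from the separated molecules.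

Start from the geometry's own level. What does its dispersion term do to the barrier? At B3LYP-D3(BJ)/def2-SVP, in electronic energy, the D3(BJ) dispersion term lowers the barrier, counted from the separated molecules, by 7.8 kcal/mol.

What happens on going to M06-2X/def2-TZVP? In electronic energy in the gas phase, the change from B3LYP-D3(BJ)/def2-SVP to M06-2X/def2-TZVP//B3LYP-D3(BJ)/def2-SVP raises the barrier, counted from the separated molecules, by 7.1 kcal/mol.

And on going to ωB97M-V/def2-TZVP? In electronic energy in the gas phase, the change from B3LYP-D3(BJ)/def2-SVP to ωB97M-V/def2-TZVP//B3LYP-D3(BJ)/def2-SVP raises the barrier, counted from the separated molecules, by 6.2 kcal/mol.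

That leaves the second question, the barriers themselves, taken in the same order of levels. With the saddle point and the minima on both sides kept as optimised at B3LYP-D3(BJ)/def2-SVP, the barrier in electronic energy above the separated molecules in the gas phase comes to 41.8 kcal/mol at B3LYP-D3(BJ)/def2-SVP, 49.5 kcal/mol at B3LYP/def2-SVP, 48.8 kcal/mol at M06-2X/def2-TZVP and 47.9 kcal/mol at ωB97M-V/def2-TZVP.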